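What exactly changes in this step, atom by atom?

Start with the groups on the reacting atoms, as the drawing gives them: `C[Se@@:8](=[O:9])[C:5]1([CH3:2])CCCC1>>C[Se:8][OH:9].C1CC[C:5](=[CH2:2])C1`. As drawn, from left to right, this step is a selenoxide syn elimination.

On the left stands a single molecule, `C[Se@@:8](=[O:9])[C:5]1([CH3:2])CCCC1`. Se8 carries a methyl group, a double bond to O9 and a single bond to C5. C5 is a ring carbon that also bears the methyl carbon C2, and C2 carries H2 among its three hydrogens. The ring of this molecule has five carbon atoms. On the right stand two separate molecules. In `C[Se:8][OH:9]`, Se8 bears a methyl group and a single bond to O9, and O9 carries the former H2. In `[CH2:2]=[C:5]1CCCC1`, C2 is a methylene end on the ring. H2-O9 is the new bond. H2-C2 breaks, and H2 passes from C2 to O9. C5-Se8 breaks as well, and C2-C5 rises to a double bond.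

The comparison is of electronic energies in the gas phase; one set of geometries, optimised at B3LYP-D3(BJ)/def2-SVP, serves both levels; each reaction energy is taken between the separate, relaxed molecules of the two sides. At M06-2X/def2-TZVP this step's reaction energy is 2.0 kcal/mol; at ωB97M-V/def2-TZVP it is 3.0 kcal/mol: the reaction energy shifts by +1.0 kcal/mol. Among the 99 steps counted for this class, shifts run from +0.6 kcal/mol to +1.4 kcal/mol in eight cases of ten, with a median of +1.0 kcal/mol; this step is among those counted and lies inside that span. For a further step of this class, its reaction energy at M06-2X/def2-TZVP plus 1.0 kcal/mol stands for the one at ωB97M-V/def2-TZVP, with a margin of 0.4 kcal/mol (how far that span reaches from its median); the margin tells how well the one level can stand in for the other in this class, not how accurate either is. Worked on this step, 2.0 kcal/mol plus 1.0 kcal/mol makes 3.0 kcal/mol: the value at ωB97M-V/def2-TZVP, to the tenth.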